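The question is how high the barrier of this step stands, and how far its number depends on the kind of energy, the level of theory and the medium.

In the reaction `C[N-:3][N+:9]#[C:8]c1ccccc1.CC(=O)[C:6]#[CH:4]>>CC(=O)[c:6]1[n:3](C)[n:9][c:8](-c2ccccc2)[cH:4]1`, N3 carries a methyl group and the formal negative charge, N9 carries the formal positive charge, and C8 bears a phenyl group. On the alkyne, C6 bears the acetyl group and C4 bears a hydrogen. C8-C4 and N3-C6 form, and these two new bonds close a five-membered ring. The step drawn here, read from left to right, is a 1,3-dipolar cycloaddition of a nitrile imine to an alkyne.

The forecaster reasoned that the nitrile imine should be a reactive dipole with small distortion penalties. It reasoned that the acetyl group should activate the alkyne. The forecaster concluded that both features should ease the climb to the saddle point. For the end of the path, the forecaster expected an exothermic step, since two pi bonds would be traded for two sigma bonds and a conjugated pyrazole ring.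

Unless the sentence names something else, read every energy as electronic energy at ωB97M-V/def2-TZVP on geometries from B3LYP-D3(BJ)/def2-SVP in the gas phase and every barrier as measured from the complex of the two partners. The calculation yields a 6.8 kcal/mol barrier at ωB97M-V/def2-TZVP//B3LYP-D3(BJ)/def2-SVP in the gas phase, in electronic energy, above the complex of the two partners. The blind forecast of 9.0 kcal/mol for the barrier in electronic energy above the complex of the two partners at ωB97M-V/def2-TZVP//B3LYP-D3(BJ)/def2-SVP in the gas phase lies 2.2 kcal/mol over the calculated value.

The answer now depends on the kind of energy quoted. Bringing in zero-point energy gives a 6.8 kcal/mol barrier at ωB97M-V/def2-TZVP//B3LYP-D3(BJ)/def2-SVP in the gas phase, in electronic energy with zero-point energy, above the complex of the two partners. The enthalpy of activation is the enthalpy of the saddle point minus that of the starting minimum, which adds thermal and pressure-volume terms to the electronic and zero-point energies. For this step it comes out as a 5.9 kcal/mol barrier at ωB97M-V/def2-TZVP//B3LYP-D3(BJ)/def2-SVP in the gas phase, in enthalpy, above the complex of the two partners. Free energy then brings a 9.9 kcal/mol barrier at ωB97M-V/def2-TZVP//B3LYP-D3(BJ)/def2-SVP in the gas phase, in free energy (harmonic, 1 atm), above the complex of the two partners. Treating the low modes after Grimme gives an 8.4 kcal/mol barrier at ωB97M-V/def2-TZVP//B3LYP-D3(BJ)/def2-SVP in the gas phase, in free energy (low modes after Grimme, 1 atm), above the complex of the two partners. A change of standard state leaves a 9.9 kcal/mol barrier at ωB97M-V/def2-TZVP//B3LYP-D3(BJ)/def2-SVP in the gas phase, in free energy (harmonic, 1 M), above the complex of the two partners. With the low modes after Grimme, the same change leaves an 8.4 kcal/mol barrier at ωB97M-V/def2-TZVP//B3LYP-D3(BJ)/def2-SVP in the gas phase, in free energy (low modes after Grimme, 1 M), above the complex of the two partners.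

The next variable is the level of theory, on unchanged geometries. On the geometries optimised at B3LYP-D3(BJ)/def2-SVP, the saddle point's and those of the minima on both sides, the barrier in electronic energy above the complex of the two partners in the gas phase comes to 3.9 kcal/mol at B3LYP-D3(BJ)/def2-SVP, 4.6 kcal/mol at B3LYP-D3(BJ)/def2-TZVP, 7.0 kcal/mol at M06-2X/def2-TZVP, 3.0 kcal/mol at PBE0-D3(BJ)/def2-SVP and 6.8 kcal/mol at ωB97M-V/def2-TZVP. Each value can be set against the one from the level of the geometry. Taking these in turn, in electronic energy in the gas phase, the change from B3LYP-D3(BJ)/def2-SVP to B3LYP-D3(BJ)/def2-TZVP//B3LYP-D3(BJ)/def2-SVP moves the barrier, counted from the complex of the two partners, by 0.7 kcal/mol: the two values count as about the same. Next, in electronic energy in the gas phase, the change from B3LYP-D3(BJ)/def2-SVP to M06-2X/def2-TZVP//B3LYP-D3(BJ)/def2-SVP raises the barrier, counted from the complex of the two partners, by 3.1 kcal/mol. Then, in electronic energy in the gas phase, the change from B3LYP-D3(BJ)/def2-SVP to PBE0-D3(BJ)/def2-SVP//B3LYP-D3(BJ)/def2-SVP moves the barrier, counted from the complex of the two partners, by 0.9 kcal/mol: the two values count as about the same.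

Last come the continuum solvent models, two for each of two solvents. Going from the gas phase to a conductor-like polarizable continuum model of acetonitrile at B3LYP-D3(BJ)/def2-SVP, in electronic energy, moves the barrier, counted from the complex of the two partners, by 0.5 kcal/mol: the two values count as about the same. With the second model, going from the gas phase to the SMD (solvation model based on density) continuum model of acetonitrile at B3LYP-D3(BJ)/def2-SVP, in electronic energy, moves the barrier, counted from the complex of the two partners, by 0.3 kcal/mol: the two values count as about the same. For the other solvent, going from the gas phase to a conductor-like polarizable continuum model of toluene at B3LYP-D3(BJ)/def2-SVP, in electronic energy, moves the barrier, counted from the complex of the two partners, by 0.3 kcal/mol: the two values count as about the same. With its second model, going from the gas phase to the SMD (solvation model based on density) continuum model of toluene at B3LYP-D3(BJ)/def2-SVP, in electronic energy, moves the barrier, counted from the complex of the two partners, by 0.2 kcal/mol: the two values count as about the same.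

The step leads to the ring product. The path ends with a -114.4 kcal/mol reaction energy at ωB97M-V/def2-TZVP//B3LYP-D3(BJ)/def2-SVP in the gas phase, in electronic energy, between the minima at the two ends of the path. The geometry's level gives a -111.5 kcal/mol reaction energy at B3LYP-D3(BJ)/def2-SVP in the gas phase, in electronic energy, between the minima at the two ends of the path. The blind forecast of -70.0 kcal/mol for the reaction energy in electronic energy between the minima at the two ends of the path at ωB97M-V/def2-TZVP//B3LYP-D3(BJ)/def2-SVP in the gas phase lies 44.4 kcal/mol over the calculated value.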